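`C=C(/[CH:7]=[C:6](/C)O)[NH:5]C`

Bonds at stake here: N5-C6 and C6-C7, in `C=C(/[CH:7]=[C:6](/C)O)[NH:5]C>>C=C1[CH-:7][C@@:6](C)(O)[N@@H+:5]1C`. The steps of one class all share one pattern of changing bonds between the same elements; in this step a carbon-nitrogen bond forms and a carbon-carbon double bond becomes a single bond; the members are steps that start from one molecule, taken from a public data set and computed anew. In the steps of one class the same bonds change and the same ones share an atom; the members have at most 10 non-hydrogen atoms.

Note to self on the drawing: the labels mark three reacting atoms, N5, C6 and C7. The carbon between N5 and C7 has no label, so I call it the inner carbon. The reactant is a single open-chain molecule with no formal charges and two carbon-carbon double bonds linked by one single bond. The inner carbon carries a terminal methylene group through one of those double bonds. N5 is an amine nitrogen attached to the inner carbon, and it carries one hydrogen and a methyl group. C7 is also attached to the inner carbon, bears one hydrogen, and is doubly bonded to C6. C6 carries a methyl group and a hydroxyl group. In the reactant, N5 and C6 are joined by no direct bond.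

N5-C6 forms, and C6-C7 drops to a single bond. The product holds a new four-membered ring. N5 now bears a formal positive charge and four bonds, and C7 now bears a formal negative charge. C6 now bears four single bonds. The drawing gives both C6 and N5 a defined configuration.

The two barriers told here count from the minimum at the reactant end of the path; in this class one molecule passes through the saddle point; all at B3LYP-D3(BJ)/def2-SVP in the gas phase, the geometries and harmonic frequencies too. Zero-point energy is what a molecule's vibrations keep at absolute zero; a barrier takes in its change from starting point to saddle point. This step's barrier goes from 57.9 kcal/mol in electronic energy to 55.9 kcal/mol with zero-point energy: by -2.0 kcal/mol. 77 steps counted for the class: a median correction of -2.0 kcal/mol, four in five between -2.7 kcal/mol and -1.3 kcal/mol; this step's correction lies inside that range. On a further step of the class take 2.0 kcal/mol off the electronic barrier and keep a margin of 0.7 kcal/mol: that held in at least four of five counted steps. Here: 55.9 kcal/mol with the median correction, 55.9 kcal/mol by the calculation: 0.0 kcal/mol apart, inside the margin.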